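What the forecaster could see: the structures, which bonds change, the level and the medium. What it could not see: any number of the calculation. The step as drawn: `CC(=O)[N-:3][N+:6](C)=[CH2:5].c1coc(C[C:7]#[CH:8])n1>>CC(=O)[N:3]1[N:6](C)[CH2:5][CH:8]=[C:7]1Cc1ncco1`. As drawn, from left to right, this step is a 1,3-dipolar cycloaddition of an azomethine imine to an alkyne. Partner A is `[CH2:5]=[N+:6](C)[N-:3]C(C)=O`, which bears N3, C5 and N6, and partner B is `[CH:8]#[C:7]Cc1ncco1`, which bears C7 and C8.

Reading the drawing, for later me. In partner A, N3 carries the acetyl group and the negative formal charge. N6 carries a methyl group and the positive formal charge, and it is double-bonded to C5, a methylene end. Partner B is a terminal alkyne. C8 holds the hydrogen, and C7 holds a methylene linker to the oxazole ring. Two bonds form, C5-C8 and N3-C7. C5-N6 drops to a single bond and C8-C7 drops to a double bond. The product is a five-membered ring with the acetyl group on one nitrogen and the methyl group on the other.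

The forecaster reasoned that C5 would be the electrophilic end of the dipole. It thought the acetyl group on N3 would damp the nucleophilicity of that nitrogen. The forecaster argued that C8 would carry the larger share of the occupied orbital of the triple bond, and that the group on C7 would have little electronic influence. The forecaster inferred that C5-C8 would be the shorter of the two new contacts at the transition state, and that N3-C7 would be the longer one. For the height of the climb, the forecaster assumed that an alkyne with no activating group and an acyl-stabilised dipole would not leave a small orbital gap. It expected the bending of the linear alkyne to cost energy as well. The forecaster expected both costs to show up in the barrier. As for the look of the saddle point, the forecaster expected a central transition state, since both new bonds should be partly formed and neither should be close to its final length.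

On to the calculation. The saddle point has a single imaginary frequency of 366i cm-1, and the path runs in one stage.

Start from the finished ring, with a C5-C8 distance of 1.51 Å at the product end of the path. The optimised saddle point has a C5-C8 distance of 2.14 Å at the transition state. The forecast of 2.20 Å for C5-C8 is 0.06 Å longer than the calculated value and counts as a hit.

The other new bond of the ring comes with an N3-C7 distance of 1.42 Å at the product end of the path. At the saddle point the calculation has an N3-C7 distance of 2.42 Å at the transition state. The forecast of 2.50 Å for N3-C7 is 0.08 Å longer than the calculated value and counts as a hit.

Energies next: unless the sentence names something else, read every energy as electronic energy at ωB97M-V/def2-TZVP on geometries from B3LYP-D3(BJ)/def2-SVP in the gas phase and every barrier as measured from the separated molecules. The whole step carries a reaction energy that comes to -65.2 kcal/mol in electronic energy between the separate, relaxed molecules of the two sides at ωB97M-V/def2-TZVP//B3LYP-D3(BJ)/def2-SVP in the gas phase. The barrier can be split into what it costs to distort each partner and what the two distorted partners then give back. The 13.1 kcal/mol of electronic energy to distort partner A, the 10.9 kcal/mol of electronic energy to distort partner B and the electronic interaction energy of -20.1 kcal/mol between them add up to the barrier of 3.9 kcal/mol in electronic energy above the separated molecules at B3LYP-D3(BJ)/def2-SVP in the gas phase. Other levels come next. On the geometries optimised at B3LYP-D3(BJ)/def2-SVP, the saddle point's and those of the minima on both sides, the barrier in electronic energy above the separated molecules in the gas phase comes to 3.9 kcal/mol at B3LYP-D3(BJ)/def2-SVP, 8.9 kcal/mol at M06-2X/6-311+G(d,p), 3.3 kcal/mol at PBE0-D3(BJ)/def2-SVP, 7.5 kcal/mol at PBE0-D3(BJ)/def2-TZVP and 10.3 kcal/mol at ωB97M-V/def2-TZVP. The blind forecast of 18.0 kcal/mol for the barrier in electronic energy above the separated molecules at ωB97M-V/def2-TZVP//B3LYP-D3(BJ)/def2-SVP in the gas phase lies 7.7 kcal/mol over the calculated value.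

Now the shape of the saddle point. By bond order is meant the Wiberg bond order in the IAO basis, by charge the IAO charge, at B3LYP-D3(BJ)/def2-SVP. The two forming bonds show C5-C8 with a bond order of 0.35 at the transition state and N3-C7 with a bond order of 0.22. The double bond of partner A and the triple bond of partner B show C5-N6 with a bond order of 1.42 and C8-C7 with a bond order of 2.53. For the balance between the forming bonds there is a synchronicity of 0.75 at the transition state. Counted as progress, C5-C8 stands at 34% of its change in bond order at the transition state, and N3-C7 stands at 21% of its change in bond order. On average the two forming bonds stand at 27% of their change in bond order. The blind forecast that the transition state would be central does not hold: the transition state is early.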